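Which bonds have to be made and broken in `C[S@:1](=[O:6])[S:7][CH2:8]c1ccccc1>>C[S:1][OH:6].c1ccc([CH:8]=[S:7])cc1`? H8-O6 forms, while H8-C8 and S7-S1 break. As drawn, from left to right, this step is a syn elimination of a thiosulfinate over five centres, giving a thiocarbonyl compound and a sulfenic acid. What do you start from? The reactant, `C[S@:1](=[O:6])[S:7][CH2:8]c1ccccc1`, is a thiosulfinate, and S1 is drawn as a stereocentre bearing a methyl group, a double bond to O6 and a single bond to S7. S7 is joined to C8, and C8 carries a phenyl ring, H8 and a second hydrogen. Where does H8 go? It passes from C8 to O6. What do you end with? One product is the sulfenic acid `C[S:1][OH:6]`, in which S1 bears the methyl group and O6, with no stereocentre drawn, and O6 bears the former H8. The other is the thiocarbonyl compound `[S:7]=[CH:8]c1ccccc1`, in which C8 carries the phenyl ring and one hydrogen. What becomes of the two bonds still unnamed? C8-S7 rises to a double bond, and S1-O6 drops to a single bond. At the saddle point S1, O6, H8, C8 and S7 form a ring of five atoms. Nothing was optimised in a solvent model: the gas-phase geometries are kept, and the energy in such a model is computed on them as they are; a barrier is counted from the reactant at its lowest located minimum; one level serves throughout, B3LYP-D3(BJ)/def2-SVP, and the energies are electronic. This step has a barrier of 15.5 kcal/mol in a conductor-like polarizable continuum model of acetonitrile and one of 14.8 kcal/mol in the SMD (solvation model based on density) continuum model of acetonitrile, and the shift is -0.7 kcal/mol. Taking the 89 counted steps of the class together, the shifts centre on a median of -0.5 kcal/mol, with eight of ten inside -0.7 kcal/mol to -0.3 kcal/mol; this step belongs to those counted and lies at the lower edge of that span. If a further step of this class is in question, take 0.5 kcal/mol off its barrier in the conductor-like model of acetonitrile to estimate the one in the SMD model of acetonitrile; the margin on that is 0.2 kcal/mol (so far does the span reach from its median); that margin is on the change of model alone. On the present step 15.5 kcal/mol less 0.5 kcal/mol comes out at 15.0 kcal/mol; the calculation in the SMD model of acetonitrile gives 14.8 kcal/mol, and that leaves 0.2 kcal/mol, inside the margin; with nothing taken off the gap would be 0.7 kcal/mol. Oxidised sulfur needs a larger basis than def2-SVP. On the same geometries the more reliable ωB97M-V/def2-TZVP puts this step's gas-phase barrier 10.8 kcal/mol higher than B3LYP-D3(BJ)/def2-SVP does.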